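Start with the groups in `C/[N+:8]([CH2-:9])=[CH:7]\C#N.C[N:1]=[CH2:3]>>C[N:8]1[CH2:9][N:1](C)[CH2:3][C@@H:7]1C#N`. C7 carries a cyano group and one hydrogen, C9 is a methylene end with the formal negative charge, and N8 between them holds a methyl group and the formal positive charge. In the other molecule, N1 carries a methyl group and C3 is a methylene end.

As drawn, from left to right, this step is a 1,3-dipolar cycloaddition of an azomethine ylide to an imine. To keep the two molecules apart, partner A is `[CH2-:9]/[N+:8](C)=[CH:7]/C#N`, which bears C7, N8 and C9, and partner B is `[CH2:3]=[N:1]C`, which bears N1 and C3.

C7 has to bond to C3, and C9 has to bond to N1. Two bonds form, and the product is a five-membered ring of N8, C9, N1, C3 and C7. C3-N1 drops to a single bond, and so does C7-N8. The cyano group on C7 stays in place, and the methyl groups stay on N1 and N8.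

Several things are open. Do the two new bonds form at one pace? Where between reactants and product does the transition state lie? Which partner gives up electrons, and what does it cost to bend each one into shape?

The optimised transition state is exo, with 2.28 Å for C7-C3 and 2.24 Å for C9-N1 at the transition state. The finished ring has C7-C3 measuring 1.57 Å at the product end of the path and C9-N1 measuring 1.46 Å.

How far has each bond come? Here the charges are IAO charges and the bond orders are of Wiberg's kind, in the IAO basis, at B3LYP-D3(BJ)/def2-SVP. C7-C3 has made 34% of its change in bond order at the transition state, and C9-N1 has made 30% of its change in bond order. C7-C3 and C9-N1 are about equally far along at the transition state, and this is an early transition state. On the imine side, the structure has a C3-N1 bond order of 1.62 at the transition state.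

Now the electrons. Partner A has given up 0.12 e of charge at the transition state, and partner B has taken up 0.12 e of charge at the transition state. At the methylene end of partner A, the path has -0.28 e on C9 at the reactant end of the path and -0.15 e on C9 at the transition state.

Energies come next, and unless something else is named, an energy here is an electronic energy at ωB97M-V/def2-TZVP on geometries from B3LYP-D3(BJ)/def2-SVP in the gas phase and a barrier is counted from the separated molecules. What does the bending cost? The electronic distortion energy of partner A at B3LYP-D3(BJ)/def2-SVP in the gas phase, 10.7 kcal/mol, is larger than that of partner B, 5.6 kcal/mol. Against that cost stands an electronic interaction energy of -16.3 kcal/mol between the two distorted partners at the transition state at B3LYP-D3(BJ)/def2-SVP in the gas phase.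

How high is the climb? The calculation gives a 2.4 kcal/mol barrier in electronic energy above the separated molecules at ωB97M-V/def2-TZVP//B3LYP-D3(BJ)/def2-SVP in the gas phase.

And where does the step end? The closed ring comes with a -54.4 kcal/mol reaction energy in electronic energy between the separate, relaxed molecules of the two sides at ωB97M-V/def2-TZVP//B3LYP-D3(BJ)/def2-SVP in the gas phase.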